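`C[C:1](=[O:9])[CH-:8][N+:4]#[C:7]C(F)(F)F`

Let us start at the board with what hangs where. C7 carries the trifluoromethyl group and a triple bond to N4, and N4 bears the formal positive charge. Next to N4 stands C8, with one hydrogen and the formal negative charge. C1, bonded to C8, carries the methyl group and the carbonyl oxygen O9. We write the step out in full: `C[C:1](=[O:9])[CH-:8][N+:4]#[C:7]C(F)(F)F>>C[c:1]1[o:9][c:7](C(F)(F)F)[n:4][cH:8]1`.

The step drawn here, read from left to right, is a ring closure of a C-acyl nitrile ylide to an oxazole.

The new bond is C7-O9. C1-O9 drops to a single bond, N4-C7 drops to a double bond, and C8-C1 rises to a double bond. The product has a five-membered ring with both heteroatoms in it.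

The saddle point and the minima on both sides come from an optimisation at B3LYP-D3(BJ)/def2-SVP in the gas phase, and each other level is a single point on those structures. How high does the saddle point stand above the reactant? How far does that number differ from one level to the next? And how much energy does the closure of the ring release?

What follows is electronic energy at B3LYP-D3(BJ)/def2-SVP in the gas phase wherever nothing else is named, with each barrier counted from the reactant at its lowest located minimum. We take the shifts by name, one functional after another, and end with the two levels that share a basis set.

We begin with the level whose name opens like that of the geometry's own: in electronic energy in the gas phase, the change from B3LYP-D3(BJ)/def2-SVP to B3LYP/6-31G(d)//B3LYP-D3(BJ)/def2-SVP moves the barrier, counted from the reactant at its lowest located minimum, by 0.0 kcal/mol, which counts as about the same. Now another functional enters on the basis set of the optimisation: in electronic energy in the gas phase, the change from B3LYP-D3(BJ)/def2-SVP to PBE0-D3(BJ)/def2-SVP//B3LYP-D3(BJ)/def2-SVP moves the barrier, counted from the reactant at its lowest located minimum, by 0.1 kcal/mol, which counts as about the same. Third on the board, in electronic energy in the gas phase, the change from B3LYP-D3(BJ)/def2-SVP to M06-2X/def2-TZVP//B3LYP-D3(BJ)/def2-SVP raises the barrier, counted from the reactant at its lowest located minimum, by 2.3 kcal/mol. To end the shifts, in electronic energy in the gas phase, the change from B3LYP-D3(BJ)/def2-SVP to ωB97M-V/def2-TZVP//B3LYP-D3(BJ)/def2-SVP moves the barrier, counted from the reactant at its lowest located minimum, by 0.1 kcal/mol, which counts as about the same.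

Now the barriers themselves, in the same order. At the top of the column we write a barrier of 4.0 kcal/mol in electronic energy above the reactant at its lowest located minimum at B3LYP-D3(BJ)/def2-SVP in the gas phase. Under it goes a barrier of 4.0 kcal/mol in electronic energy above the reactant at its lowest located minimum at B3LYP/6-31G(d)//B3LYP-D3(BJ)/def2-SVP in the gas phase. The next line carries a barrier of 3.9 kcal/mol in electronic energy above the reactant at its lowest located minimum at PBE0-D3(BJ)/def2-SVP//B3LYP-D3(BJ)/def2-SVP in the gas phase. Then the calculation has a barrier of 6.2 kcal/mol in electronic energy above the reactant at its lowest located minimum at M06-2X/def2-TZVP//B3LYP-D3(BJ)/def2-SVP in the gas phase. The column closes with a barrier of 3.9 kcal/mol in electronic energy above the reactant at its lowest located minimum at ωB97M-V/def2-TZVP//B3LYP-D3(BJ)/def2-SVP in the gas phase.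

That leaves the ring itself, set against the open chain we started from. We open a second column, again in the same order, with a reaction energy of -42.5 kcal/mol in electronic energy between the separate, relaxed molecules of the two sides at B3LYP-D3(BJ)/def2-SVP in the gas phase. Beneath it stands a reaction energy of -43.4 kcal/mol in electronic energy between the separate, relaxed molecules of the two sides at B3LYP/6-31G(d)//B3LYP-D3(BJ)/def2-SVP in the gas phase. The third entry is a reaction energy of -49.2 kcal/mol in electronic energy between the separate, relaxed molecules of the two sides at PBE0-D3(BJ)/def2-SVP//B3LYP-D3(BJ)/def2-SVP in the gas phase. After that we write a reaction energy of -48.9 kcal/mol in electronic energy between the separate, relaxed molecules of the two sides at M06-2X/def2-TZVP//B3LYP-D3(BJ)/def2-SVP in the gas phase. The second column closes with a reaction energy of -49.8 kcal/mol in electronic energy between the separate, relaxed molecules of the two sides at ωB97M-V/def2-TZVP//B3LYP-D3(BJ)/def2-SVP in the gas phase.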